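What the forecaster could see: the structures, the bonds that change, the level, the medium and what was asked. What it could not see: any number of the calculation. The step as drawn is `COc1cccc([C:3]2=[CH:9][CH2:1][S:7][CH:5]=[CH:6]2)c1>>COc1cccc(/[C:3]([CH:9]=[CH2:1])=[CH:6]/[CH:5]=[S:7])c1`.

As drawn, from left to right, this step is a six-electron ring opening of a 2H-thiopyran, in which the bond from sulfur to the saturated ring carbon breaks, to an open-chain thiocarbonyl compound with a cis middle double bond.

First, the drawing. The ring has six atoms: S7, C1, C9, C3, C6 and C5. C1 is the saturated one, sitting between S7 and C9. C3 carries the methoxyphenyl group, and the ring holds its double bonds at C9-C3 and C6-C5. S7-C1 breaks. C1-C9, C3-C6 and S7-C5 each rise to a double bond. C9-C3 and C6-C5 each drop to a single bond. Read along the open chain, the product has a vinyl end at C9 and C1, the aryl-bearing double bond at C3 and C6, and a thiocarbonyl end at C5 and S7.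

The forecaster reasoned that the carbon-sulfur double bond of the open form was weak. It argued that the conjugation of the open chain would fail to repay the lost sigma bond. The product should then lie above the reactant. From there the forecaster inferred a transition state resembling the open form, which would make it late. S7-C1 should stretch past a normal thioether bond by that point. The barrier should be raised by the thiocarbonyl developing at S7 and C5, since that group would offer less stabilization along the path.

Now the calculation. The transition state carries a single imaginary frequency of 207i cm-1, and the path runs in one stage. Start with the bond that breaks. The calculation takes it from S7-C1 measuring 1.84 Å at the reactant end of the path to S7-C1 measuring 2.62 Å at the transition state. The forecast of 2.45 Å for S7-C1 proved 0.17 Å too short.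

Next, the electrons around that bond. By bond order is meant the Wiberg bond order in the IAO basis, by charge the IAO charge, at B3LYP-D3(BJ)/def2-SVP. On the sulfur end the calculation has S7 with a charge of 0.18 e at the reactant end of the path and S7 with a charge of -0.04 e at the transition state. The carbon end shows C1 with a charge of -0.31 e at the reactant end of the path and C1 with a charge of -0.21 e at the transition state.

How far has the ring come at the saddle point? Around the ring the calculation shows an S7-C1 bond order of 0.29, with an S7-C5 bond order of 1.59 and a C1-C9 bond order of 1.61. Along the carbon chain come a C3-C6 bond order of 1.41, a C9-C3 bond order of 1.25 and a C6-C5 bond order of 1.35. S7-C1 has made 76% of its change in bond order. The blind forecast that the transition state would be late holds: the saddle point is late.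

Energies next: what follows is free energy (harmonic, 1 M) at ωB97M-V/def2-TZVP on geometries from B3LYP-D3(BJ)/def2-SVP in the gas phase, with each barrier counted from the reactant at its lowest located minimum, wherever nothing else is named. Between the two ends of the step stands a reaction energy of 17.3 kcal/mol between the reactant and the product, each at its lowest located minimum, in free energy (harmonic, 1 M) at ωB97M-V/def2-TZVP//B3LYP-D3(BJ)/def2-SVP in the gas phase. Two checks come before the height itself. Going from the gas phase to the SMD (solvation model based on density) continuum model of toluene at B3LYP-D3(BJ)/def2-SVP, in electronic energy, moves the barrier, counted from the reactant at its lowest located minimum, by 0.0 kcal/mol: the two values count as about the same. Going from the gas phase to the SMD (solvation model based on density) continuum model of acetonitrile at B3LYP-D3(BJ)/def2-SVP, in electronic energy, moves the barrier, counted from the reactant at its lowest located minimum, by 0.1 kcal/mol: the two values count as about the same. For the height of the barrier, with the saddle point and the minima on both sides kept as optimised at B3LYP-D3(BJ)/def2-SVP, the barrier in free energy (harmonic, 1 M) above the reactant at its lowest located minimum in the gas phase comes to 21.2 kcal/mol at B3LYP-D3(BJ)/def2-SVP, 20.6 kcal/mol at B3LYP-D3(BJ)/6-31G(d), 27.1 kcal/mol at M06-2X/6-311+G(d,p), 27.2 kcal/mol at ωB97X-D/6-311+G(d,p) and 29.5 kcal/mol at ωB97M-V/def2-TZVP. The blind forecast of 32.0 kcal/mol for the barrier in free energy (harmonic, 1 M) above the reactant at its lowest located minimum at ωB97M-V/def2-TZVP//B3LYP-D3(BJ)/def2-SVP in the gas phase proved 2.5 kcal/mol too high.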